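`C[N-:9][N+:6]#[C:3]c1ccc([N+](=O)[O-])cc1.OC[C:4]#[CH:5]>>C[n:9]1[n:6][c:3](-c2ccc([N+](=O)[O-])cc2)[cH:5][c:4]1CO`

`C[N-:9][N+:6]#[C:3]c1ccc([N+](=O)[O-])cc1.C[C:4]#[CH:5]>>C[n:9]1[n:6][c:3](-c2ccc([N+](=O)[O-])cc2)[cH:5][c:4]1C`

As drawn, from left to right, either reaction is a 1,3-dipolar cycloaddition of a nitrile imine to an alkyne.

Same in both: the nitrile imine, one molecule shared by the hydroxymethyl member and the methyl member. Reading along it, N9 carries a methyl group and the formal negative charge, N6 carries the formal positive charge, and N6 is triple-bonded to C3. C3 bears a phenyl ring with a nitro group para to the point of attachment. The partner in each member is a terminal alkyne: C4 triple-bonded to C5, with a hydrogen on C5.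

Two bonds form, the same two in both members: C3-C5 and N9-C4. No bond is drawn as breaking, and no atom leaves. C3-N6 and C4-C5 are both triple as drawn in the starting molecules, and both end up as bonds of the new ring.

The one change is the group on C4. In the hydroxymethyl member it is a methylene carrying a hydroxyl; in the methyl member it is a plain methyl. Either way it sits directly on a reacting atom, C4, one end of the new N9-C4 bond. The hydroxyl oxygen is one atom further off.

Each product is a pyrazole, a five-membered ring of N9, N6, C3, C5 and C4. N9 keeps its methyl, C3 keeps the nitrophenyl ring, C5 keeps its hydrogen, and C4 keeps the varied group, right beside the methylated nitrogen.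

One set of geometries, from B3LYP-D3(BJ)/def2-SVP, serves both levels; a gap is called only where it is larger than 1.0 kcal/mol; a barrier means, for both members, the height above the separated molecules; the kind of energy and the medium stay the same throughout: electronic energy, in the gas phase.

For the hydroxymethyl member the barrier at M06-2X/def2-TZVP is 5.2 kcal/mol, for the methyl member it is 9.8 kcal/mol: the hydroxymethyl member has the lower one, by 4.6 kcal/mol.

At ωB97M-V/def2-TZVP the calculation gives 2.4 kcal/mol for the hydroxymethyl member and 6.9 kcal/mol for the methyl member; the hydroxymethyl member's is the lower by 4.5 kcal/mol.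

With the change of level the hydroxymethyl member's barrier moves by -2.8 kcal/mol and the methyl member's by -2.9 kcal/mol; taken as the methyl member's barrier less the hydroxymethyl member's, the gap is +4.6 kcal/mol at M06-2X/def2-TZVP and +4.5 kcal/mol at ωB97M-V/def2-TZVP, a move of 0.1 kcal/mol.

Across 97 counted pairs of 120 reactions in this class, a single barrier moves by a median of 1.6 kcal/mol, the gap of a pair by a median of 0.2 kcal/mol, signs left aside; eight of ten gaps keep within 0.6 kcal/mol; counted over the 60 pairs whose gap is called at M06-2X/def2-TZVP: the same order at ωB97M-V/def2-TZVP in 56, the other order in none, too close to call in 4; this pair is among those counted.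

Should a further pair of this class come up, the gap at ωB97M-V/def2-TZVP is estimated as the gap at M06-2X/def2-TZVP, plus or minus 0.6 kcal/mol in eight cases of ten; against a gap's 0.2 kcal/mol, a barrier's own median move is 1.6 kcal/mol: twice as much or more; these numbers leave aside how near either level comes to the truth.

Worked on this pair: a move of 0.1 kcal/mol, within the 0.6 kcal/mol that eight of ten keep; the hydroxymethyl member has the lower barrier at M06-2X/def2-TZVP and at ωB97M-V/def2-TZVP alike: the order holds.

How often such an estimate holds was counted on some computed cases of the class; for further cases it may hold less often.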